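The 4-pyridyl member: `C[C@@:1]1(c2ccncc2)[CH2:3][CH:8]=[N:9]1>>C/[C:1](c1ccncc1)=[N:9]\[CH:8]=[CH2:3]`. The cyano member: `C[C@@:1]1(C#N)[CH2:3][CH:8]=[N:9]1>>C/[C:1](C#N)=[N:9]\[CH:8]=[CH2:3]`. Taken from left to right as drawn, the one reaction is a four-electron ring opening of a 1-azetine and so is the other.

Both members share one skeleton on each side. On the left-hand side stands a four-membered ring of C1, C3, C8 and N9, with a double bond between C8 and N9, and C1 carries a methyl group and one further group. On the right-hand side the four-membered ring is gone, and an open chain links C3, C8, N9 and C1 in that order. Both reactions make the same bond changes. C1-C3 breaks, and the right-hand side has no new bond between atoms that were unconnected on the left. C3-C8 rises to a double bond, N9-C1 rises to a double bond, and C8-N9 drops to a single bond. Each product is an isomer of its reactant.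

The changed group is the one on C1. The 4-pyridyl member has a pyridine ring there, bound through the carbon para to the ring nitrogen. The cyano member has a cyano group, bound through its carbon. On both sides the group sits directly on an atom whose bonds change. On the left, that atom is the ring carbon C1, and on the right it is C1 at the chain end, double-bonded to N9. The nitrogen of each group lies further off.

One definition serves both members: right-hand side less left-hand side, taken between the reactant and the product, each at its lowest located minimum; the same structures, those optimised at B3LYP-D3(BJ)/def2-SVP, are used at both levels; lower means further towards the negative; at 1.0 kcal/mol or less apart, two reaction energies are too close to call; gas phase and electronic energy are common to the four reaction energies. The reaction energies at B3LYP/def2-SVP are -13.1 kcal/mol (the 4-pyridyl member) and -10.3 kcal/mol (the cyano member): the 4-pyridyl member is lower in reaction energy by 2.8 kcal/mol. At B3LYP-D3(BJ)/def2-SVP, -11.7 kcal/mol is computed as the reaction energy of the 4-pyridyl member, -9.4 kcal/mol as that of the cyano member: the 4-pyridyl member is lower in reaction energy by 2.3 kcal/mol. On paper, the cyano member's reaction forwards and the 4-pyridyl member's backwards add up to an exchange, whose energy is the cyano member's reaction energy less the 4-pyridyl member's. On going from B3LYP/def2-SVP to B3LYP-D3(BJ)/def2-SVP the reaction energy of the 4-pyridyl member shifts by +1.4 kcal/mol, the one of the cyano member by +0.9 kcal/mol; with its sign, the difference is +2.8 kcal/mol before and +2.3 kcal/mol after the change, 0.5 kcal/mol apart. Within the class (399 counted pairs from 336 reactions), a pair's difference changes by a median of 0.3 kcal/mol, against 1.0 kcal/mol for a reaction energy alone, both as sizes; in eight pairs out of ten the change is 0.7 kcal/mol or less; 312 pairs can be ranked at B3LYP/def2-SVP, and at B3LYP-D3(BJ)/def2-SVP the ranking is unchanged in 297, reversed in 1 and lost, as too close, in 14; this pair is part of that count. Looking ahead to the next pair of this class, the difference at B3LYP/def2-SVP is kept as the estimate at B3LYP-D3(BJ)/def2-SVP, with 0.7 kcal/mol either way covering eight cases out of ten; the lower member stays the lower in 297 of 312 pairs that can be ranked; single reaction energies are shifted at least twice as much, 1.0 kcal/mol against 0.3 kcal/mol in the median; agreement between the two settings is counted; the accuracy of either level is a separate matter. This pair's own difference changes by 0.5 kcal/mol between the two settings, within the rule's 0.7 kcal/mol; the 4-pyridyl member stays the lower member, at B3LYP/def2-SVP and at B3LYP-D3(BJ)/def2-SVP.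

How often such an estimate holds was counted on some computed cases of the class; for further cases it may hold less often.

The reaction energies are better taken from ωB97M-V/def2-TZVP, which on the same geometries gives -4.7 kcal/mol for the 4-pyridyl member and -2.5 kcal/mol for the cyano member.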